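`O=c1o[cH:1][cH:5][cH:7][cH:2]1.C1CC1[CH:3]=[CH2:8]>>O=C1O[C@H:1]2[CH:5]=[CH:7][C@@H:2]1[CH2:8][C@H:3]2C1CC1`

`O=c1o[cH:1][cH:5][cH:7][cH:2]1.c1cc([CH:3]=[CH2:8])ccn1>>O=C1O[C@H:1]2[CH:5]=[CH:7][C@@H:2]1[CH2:8][C@H:3]2c1ccncc1`

Taken from left to right as drawn, the one reaction is a Diels-Alder reaction of a 2-pyrone with an alkene and so is the other.

Both reactions have the same pyrone on the left-hand side, `O=c1[cH:2][cH:7][cH:5][cH:1]o1`, a ring of one oxygen and five carbons with a carbonyl group next to the ring oxygen. In this ring, C1 is bonded to the ring oxygen, C2 is bonded to the carbonyl carbon, and C5 and C7 lie between them. Its partner is an alkene with a double bond between C3 and C8, where C8 is the methylene end and C3 carries the group. The cyclopropyl member has `C1CC1[CH:3]=[CH2:8]` as this partner, and the 4-pyridyl member has `c1cc([CH:3]=[CH2:8])ccn1`. The right-hand side of each reaction holds one bridged bicyclic product: `O=C1O[C@H:1]2[CH:5]=[CH:7][C@@H:2]1[CH2:8][C@H:3]2C1CC1` for the cyclopropyl member and `O=C1O[C@H:1]2[CH:5]=[CH:7][C@@H:2]1[CH2:8][C@H:3]2c1ccncc1` for the 4-pyridyl member. The right-hand side has two new bonds: C2-C8 forms and C1-C3 forms. These close a new ring of six carbons, bridged by the ester group. C8-C3 drops to a single bond, as do C5-C1 and C2-C7, while C7-C5 rises to a double bond. The one group that changes is the one on C3: the cyclopropyl group in the cyclopropyl member and the 4-pyridyl group in the 4-pyridyl member. On the left-hand side, it stands directly on the alkene carbon C3. On the right-hand side, it stands on that same atom, now a ring carbon bonded to C1 and C8.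

The structures of reactants and products were optimised once, at B3LYP-D3(BJ)/def2-SVP, and both levels use them; for both members the reaction energy is taken between the separate, relaxed molecules of the two sides, right-hand side less left-hand side; a difference of 1.0 kcal/mol or less is too close to call; above that, the lower reaction energy is the more negative or less positive one; the four reaction energies are electronic energies, computed for the gas phase. At B3LYP/def2-SVP the reaction energy of the cyclopropyl member is -16.9 kcal/mol and that of the 4-pyridyl member -13.7 kcal/mol; the difference comes to 3.2 kcal/mol, and the lower value belongs to the cyclopropyl member. The cyclopropyl member has a reaction energy of -25.5 kcal/mol at B3LYP-D3(BJ)/def2-SVP, the 4-pyridyl member one of -23.3 kcal/mol, so that the cyclopropyl member lies 2.2 kcal/mol lower. Run the 4-pyridyl member's reaction forwards and the cyclopropyl member's backwards, on paper: the energy of that exchange is the 4-pyridyl member's reaction energy less the cyclopropyl member's. The step from B3LYP/def2-SVP to B3LYP-D3(BJ)/def2-SVP changes the reaction energy of the cyclopropyl member by -8.6 kcal/mol and that of the 4-pyridyl member by -9.6 kcal/mol; with its sign, the difference is +3.2 kcal/mol before and +2.2 kcal/mol after the change, 1.0 kcal/mol apart. The count for this class covers 178 pairs built from 125 reactions: the median shift of a reaction energy is 9.7 kcal/mol in size, the median change of a difference 0.7 kcal/mol; eight in ten differences change by 1.2 kcal/mol or less; for the 131 pairs that can be ranked at B3LYP/def2-SVP, the ranking at B3LYP-D3(BJ)/def2-SVP is the same in 112, reversed in none and too close to call in 19; this pair was itself counted. Given a further pair from this class, estimate the difference at B3LYP-D3(BJ)/def2-SVP by the one at B3LYP/def2-SVP; eight times out of ten the two lie within 1.2 kcal/mol; in 112 of the 131 ranked pairs the lower member stays the same; one reaction energy alone shifts by 9.7 kcal/mol in the median, at least double the 0.7 kcal/mol of a difference; the 1.2 kcal/mol reflects how the differences scatter, not how accurate either level is. Held against that rule, this pair's difference changes by 1.0 kcal/mol, within the rule's 1.2 kcal/mol; the cyclopropyl member stays the lower member, at B3LYP/def2-SVP and at B3LYP-D3(BJ)/def2-SVP.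

How often such an estimate holds was counted on some computed cases of the class; for further cases it may hold less often.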